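The reactant `Cc1coc(N)c1N` is a five-membered ring of four carbons and one oxygen. With labels it reads `C[c:1]1[cH:3]o[c:5](N)[c:6]1N`. C1 carries the methyl group, C3 carries a hydrogen and is joined to the ring oxygen, C5 stands on the other side of that oxygen and carries an amino group, and C6, between C5 and C1, carries the second amino group. The product `C[C:1]1=[C:6](N)[C@:5]2(N)O[C@@H:3]21` is bicyclic. The oxygen is still joined to C3 and to C5, but these two carbons are now joined to one another as well, so a three-membered ring of C3, C5 and oxygen has closed across the former ring, and C1, C6, C5 and C3 make up a four-membered carbon ring beside it.

Read off the drawings, the changes are few. C5-C3 forms, and it is the only new bond. C5-C6 drops to a single bond, C6-C1 rises to a double bond, and C1-C3 drops to a single bond. Nothing breaks. At the transition state C3 and C5 form a ring of three atoms with the spectator oxygen, while the bonds that change make up the larger ring of C1, C6, C5 and C3. The whole event is written `C[c:1]1[cH:3]o[c:5](N)[c:6]1N>>C[C:1]1=[C:6](N)[C@:5]2(N)O[C@@H:3]21`.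

How high is the price of folding the ring in this way? On the conventions, what follows is electronic energy at ωB97M-V/def2-TZVP on geometries from B3LYP-D3(BJ)/def2-SVP in the gas phase wherever nothing else is named, with each barrier counted from the minimum at the reactant end of the path. For this reaction the calculation finds an 86.4 kcal/mol barrier in electronic energy above the minimum at the reactant end of the path at ωB97M-V/def2-TZVP//B3LYP-D3(BJ)/def2-SVP in the gas phase. The bicyclic product comes with a reaction energy of 57.4 kcal/mol in electronic energy between the minima at the two ends of the path at ωB97M-V/def2-TZVP//B3LYP-D3(BJ)/def2-SVP in the gas phase. As to the place of the transition state on the path, the saddle point is early.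

What was there to say about this barrier before the case itself was treated? Here a set of related reactions is wanted.

What makes these reactions one class: C5-C3 forms, and C5-C6 and C6-C1 and C1-C3 change their bond order; one reactant molecule; the RGD1 data set, computed anew at B3LYP-D3(BJ)/def2-SVP. Nothing else is shared by rule. The numbers of the class are counted over the 39 reactions of this class from the RGD1 data set that we have computed anew, each with a path of our own that joins its two ends.

Over that set the calculations give a median barrier of the class of 86.2 kcal/mol in electronic energy above the minimum at the reactant end of the path. The spread around the median is told by a 10th-percentile barrier of the class of 75.5 kcal/mol and a 90th-percentile barrier of the class of 91.3 kcal/mol. The median is not this reaction's barrier; it serves as the anchor from which an unknown case is approached.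

How does that approach do for the present reaction? Here the class card's estimate of 86.1 kcal/mol for the barrier in electronic energy above the minimum at the reactant end of the path at ωB97M-V/def2-TZVP//B3LYP-D3(BJ)/def2-SVP in the gas phase, made without this reaction, came out 0.3 kcal/mol too low. One case says nothing on how reliable the procedure is, and the test over the whole set speaks to that. It yields a mean absolute error of 5.7 kcal/mol for the card's own estimate of the barrier in electronic energy (the median of the other members), each member left out in turn. In the same test, for 23% of the members the left-out estimate lies within two kcal/mol of the calculated barrier.

There remains the geometry of the forming bond. How long is C5-C3 where the energy peaks? The set offers a median C5-C3 length of 1.86 Å at the transition states of the class and a 10th-percentile C5-C3 length of 1.82 Å. For this reaction, the class card's estimate of 1.86 Å for C5-C3 at the transition state, made without this reaction, came out 0.07 Å too short. The optimised saddle point itself has C5-C3 measuring 1.93 Å at the transition state.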